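`FC(F)(F)[C:7]([CH:5]=[CH2:3])=[O:1].CCS[CH:6]=[CH2:8]`

Notes to self on this step. On the ketone side, C7 carries the carbonyl oxygen O1 and a trifluoromethyl group, and C5 sits between C7 and the methylene end C3. On the sulfide side, C6 carries the ethylthio group and C8 is the bare methylene end. As drawn: `FC(F)(F)[C:7]([CH:5]=[CH2:3])=[O:1].CCS[CH:6]=[CH2:8]>>CCS[C@H:6]1[O:1][C:7](C(F)(F)F)=[CH:5][CH2:3][CH2:8]1`. As drawn, from left to right, this step is a hetero-Diels-Alder reaction of a heterodiene with an alkene.

Two bonds form, C3-C8 and O1-C6. In the drawing, C5-C7 rises to a double bond, C7-O1 drops to a single bond, and C3-C5 and C8-C6 each drop to a single bond.

From the structures one would expect the trifluoromethyl group and the carbonyl to make the four-atom unit strongly electron-poor, with C3 as its electrophilic end. The forecaster reasoned that the sulfur lone pair would concentrate nucleophilic character on C8. It thought that C6 could best carry developing positive charge. The forecaster concluded that C3-C8 should change first and that O1-C6 should lag, since oxygen would only need to close onto a carbon already stabilised by sulfur. The forecaster expected a single transition state and no intermediate, meaning a path in one stage. The forecaster judged that the transition state would be central, since C3-C8 should reach a fairly advanced distance. The forecaster reasoned that the strong polarisation would give a good pairing of the partners and a modest barrier.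

For the path itself, energies are given in electronic energy at B3LYP-D3(BJ)/def2-SVP in the gas phase and a barrier is counted from the complex of the two partners, unless something else is named. By bond order is meant the Wiberg bond order in the IAO basis.

The atoms to watch along the way are C3 and C8, then O1 and C6. At 26% of the stretch of the path in which the bonds change, the electronic energy at B3LYP-D3(BJ)/def2-SVP in the gas phase is 11.1 kcal/mol above the complex of the two partners, with C3-C8 at 1.98 Å (bond order 0.48), O1-C6 at 2.80 Å (0.08).

Where does the transition state lie? The transition state comes at 28% of the stretch of the path in which the bonds change.

How far have the forming bonds come there? The blind forecast that the transition state would be central does not hold: early or late is judged here by the bond orders: on average the two forming bonds have come 32% of their way at the transition state (early under 40%, late over 60%), which makes it early; the place on the way, in per cent of the stretch, is a second measure.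

Do C3-C8 and O1-C6 change together or one after the other? The blind forecast that C3-C8 would change before O1-C6 along the path holds: along the path O1-C6 lags behind C3-C8. Bond by bond, C3-C8 reaches half of its change at 27% of the stretch of the path in which the bonds change, and O1-C6 reaches half of its change at 75% of that stretch.

How many stages does the path have? The blind forecast that the path would run in one stage holds: the path has a single stage.

Now the climb. The calculation gives a 15.5 kcal/mol barrier in electronic energy above the complex of the two partners at ωB97M-V/def2-TZVP//B3LYP-D3(BJ)/def2-SVP in the gas phase. Beside it stands an 11.3 kcal/mol barrier in electronic energy above the complex of the two partners at B3LYP-D3(BJ)/def2-SVP in the gas phase. The blind forecast of 13.0 kcal/mol for the barrier in electronic energy above the complex of the two partners at B3LYP-D3(BJ)/def2-SVP in the gas phase turned out 1.7 kcal/mol too high, which counts as a hit.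

Back to C3, C8, O1 and C6 for the close of the stretch. At 100% of the stretch of the path in which the bonds change, the electronic energy at B3LYP-D3(BJ)/def2-SVP in the gas phase is 13.8 kcal/mol below the complex of the two partners, with C3-C8 at 1.54 Å (bond order 0.99), O1-C6 at 1.56 Å (0.84). The path goes on beyond the point at 100% of that stretch: the energy there is still 10.9 kcal/mol above the minimum at the product end of the path. The step has a reaction energy that comes to -24.7 kcal/mol in electronic energy between the minima at the two ends of the path at B3LYP-D3(BJ)/def2-SVP in the gas phase.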